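Start with what the drawing puts on and next to the reacting atoms: `C[C@@H:3]1[CH:7]=[C:5]([N+](=O)[O-])[CH2:6][N:4]=[N:2]1>>C/[CH:3]=[CH:7]/[C:5]([N+](=O)[O-])=[CH2:6].[N:4]#[N:2]`. The left side is one ring of six atoms, `C[C@@H:3]1[CH:7]=[C:5]([N+](=O)[O-])[CH2:6][N:4]=[N:2]1`, running C3, C7, C5, C6, N4, N2 and back to C3. C3 carries a methyl group and one hydrogen, and it is the stereocentre of the ring. C7 carries one hydrogen. C5 carries the nitro group, with its formal plus on nitrogen and its formal minus on one oxygen. C6 is a ring methylene with two hydrogens. N4 and N2 carry no substituent; they share the double bond of the ring, and each has one carbon neighbour, N2 on C3 and N4 on C6. The step drawn here, read from left to right, is a retro-Diels-Alder loss of dinitrogen from a 3,6-dihydropyridazine to a diene.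

Follow the atoms from left to right. The ring carbons that hold the nitrogens are C3 and C6, and those two carbon-nitrogen links are the ones that go: C3-N2 breaks and C6-N4 breaks. That makes two bonds broken, and no pair of atoms that is unbonded on the left ends up bonded on the right. Everything else is a change of order among bonds already there. N4-N2 rises to a triple bond, and that pair leaves as dinitrogen, `N#N`. C3-C7 rises to a double bond. C5-C6 rises to a double bond. C7-C5 drops to a single bond. The four carbons C3, C7, C5 and C6 stay joined in that order and make up the chain of the diene `C=C(/C=C/C)[N+](=O)[O-]`.

The two breaking bonds do not sit at like carbons. C3-N2 ends at a carbon with a methyl group on it, and C6-N4 ends at a methylene. The nitro group stands on C5, directly bonded to C6, and two bonds separate it from C3, by way of C7. On the right, the methyl group stays on C3, C6 is a plain methylene end, and the nitro group stays on C5, an inner carbon of the diene. C3 is no stereocentre on the right, and the double bond C3-C7 is drawn trans.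

A bond's progress is the share made of its change in Wiberg bond order from end to end of the path; the energies, electronic, in the gas phase, at B3LYP-D3(BJ)/def2-SVP, count from the minimum at the reactant end of the path. 6.6 kcal/mol is the barrier, -32.3 kcal/mol the reaction energy. At the saddle point C3-N2 measures 1.92 Å (bond order 0.52) and C6-N4 measures 1.70 Å (bond order 0.68). 35%: so far, on the mean, the two breaking bonds have come at the saddle point; over 274 steps of the class, computed alike, the median is 38%, and the middle eight tenths run from 35% to 41%: this step lies at the lower edge of that span, within a point of its end. Cut in two at their median reaction energy, -31.5 kcal/mol, these steps stand so: the more downhill half has its saddle points at a median of 38%, the other half at 39%: within a point of each other: in this class the two halves do not part; this step is of the more downhill half. Beside two other classes computed alike, from the most downhill on, each with its median reaction energy and the median of how far the bonds have come at its saddle points: this step's class, 274 steps: -31.5 kcal/mol, 38%; a [2+2] cycloaddition of a ketene with an alkene to a cyclobutanone, 53 steps: -28.4 kcal/mol, 41%; a Cope rearrangement, 509 steps: -2.0 kcal/mol, 49%. A next step of this step's class has 3 points to allow for around the class's median: eight of ten or more of its steps keep within that.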